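What actually happens to the bonds when this allylic thiocyanate rearranges, and how high is the climb?

Start with the groups around the reacting atoms, as drawn: `C[Si](C)(C)C[C:1](=[CH2:9])[CH2:4][S:2][C:5]#[N:7]>>C[Si](C)(C)C[C:1]([CH2:9][N:7]=[C:5]=[S:2])=[CH2:4]`. On the left, S2 sits on the methylene carbon C4 and also carries C5, the carbon of the cyano group that ends in N7. C4 is joined to C1. C1 bears the trimethylsilylmethyl group and a double bond to the methylene end C9. On the right, N7 is bonded to C9, and N7, C5 and S2 form a cumulated chain.

Now compare the two sides. One bond forms, N7-C9, and one breaks, S2-C4. C1-C9 drops to a single bond, while C4-C1 rises to a double bond. C5-S2 rises to a double bond as well, and C5-N7 drops from a triple to a double bond. At the transition state the reacting atoms C9, C1, C4, S2, C5 and N7 form a ring of six atoms.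

The step drawn here, read from left to right, is a [3,3]-sigmatropic rearrangement of an allylic cyanate or thiocyanate to an isocyanate or isothiocyanate.

From the structures alone, one would expect a single continuous stage with no intermediate. The forecaster reasoned that the cumulated nitrogen-carbon-sulfur chain should be more stable than the nitrile bound to sulfur, so the transition state should come early. The forecaster thought that the bond to the heavier sulfur would be the weaker one, so S2-C4 should stretch first. N7 would then bond to C9 only as the allyl fragment developed cationic character. The forecaster reasoned that the trimethylsilylmethyl group would stabilize positive charge at C1 and trim the barrier a little, but was mistaken to put that charge on the middle carbon: an allyl cation carries it on the end carbons, here C4 and C9.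

Now we can walk the path, and we need two conventions for that. For the energies, energies are given in electronic energy at B3LYP-D3(BJ)/def2-SVP in the gas phase and a barrier is counted from the minimum at the reactant end of the path, unless something else is named. For the bonds, bond orders are Wiberg bond orders in the IAO basis.

Where does the transition state lie? The transition state is reached at 48% of the stretch of the path in which the bonds change. Look at N7-C9 and S2-C4 there: 48% into the stretch of the path in which the bonds change, the electronic energy at B3LYP-D3(BJ)/def2-SVP in the gas phase stands at 17.8 kcal/mol above the minimum at the reactant end of the path; N7-C9 is 2.17 Å long (bond order 0.29), S2-C4 is 2.60 Å long (0.32). The blind forecast that the transition state would be early does not hold: the two forming and breaking bonds have made 48% of their change in bond order at the transition state, on average: by that measure (under 40% early, over 60% late) it is central; where it lies on the way, in per cent of the stretch, is another measure.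

Which of these two bonds moves first? S2-C4 reaches half of its change at 36% of the stretch of the path in which the bonds change, and N7-C9 reaches half of its change at 61% of that stretch. On the sequence, the blind forecast that S2-C4 would change before N7-C9 along the path holds: along the path N7-C9 lags behind S2-C4. Regarding the form of the path, the forecast that the path would run in one stage holds: the path runs in one stage.

So how high is the climb? It comes out as a 27.2 kcal/mol barrier at ωB97M-V/def2-TZVP//B3LYP-D3(BJ)/def2-SVP in the gas phase, in electronic energy, above the minimum at the reactant end of the path. Beside it stands a 17.8 kcal/mol barrier at B3LYP-D3(BJ)/def2-SVP in the gas phase, in electronic energy, above the minimum at the reactant end of the path. The blind forecast of 23.0 kcal/mol for the barrier in electronic energy above the minimum at the reactant end of the path at B3LYP-D3(BJ)/def2-SVP in the gas phase came out 5.2 kcal/mol too high.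

Keep your eye on N7-C9 and S2-C4 as we go on: 99% into the stretch of the path in which the bonds change, the electronic energy at B3LYP-D3(BJ)/def2-SVP in the gas phase stands at 1.4 kcal/mol below the minimum at the reactant end of the path; N7-C9 is 1.50 Å long (bond order 0.91), S2-C4 is 3.13 Å long (0.02). From the point at 99% of that stretch the energy has 10.1 kcal/mol yet to fall to the minimum at the product end of the path. The calculation gives a -11.5 kcal/mol reaction energy at B3LYP-D3(BJ)/def2-SVP in the gas phase, in electronic energy, between the minima at the two ends of the path. This step's reaction energy is better taken from ωB97M-V/def2-TZVP, which on the same geometries gives -3.6 kcal/mol.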